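The nitrone `CC(=O)/[CH:3]=[N+:1](/C)[O-:6]` carries an acetyl group and a hydrogen on C3, while N1 bears a methyl group and the formally negative oxygen O6. Its partner `CCC[CH:8]=[CH2:2]` is a terminal alkene: C8 bears a propyl group and C2 is a methylene end. C3 and O6 are the two ends of the dipole, and each must bond to one alkene carbon. Two bonds form on every path, and the fork lies in which alkene carbon goes to C3. In `CC(=O)/[CH:3]=[N+:1](/C)[O-:6].CCC[CH:8]=[CH2:2]>>CCC[C@@H:8]1[C@H:3](C(C)=O)[N:1](C)[O:6][CH2:2]1`, C3-C8 and O6-C2 form, placing the substituted carbon at carbon. In `CC(=O)/[CH:3]=[N+:1](/C)[O-:6].CCC[CH:8]=[CH2:2]>>CCC[C@H:8]1[O:6][N:1](C)[C@@H:3](C(C)=O)[CH2:2]1`, C3-C2 and O6-C8 form, placing the substituted carbon at oxygen. Each way of joining comes in an exo and an endo form, named after the propyl group: endo when it points to the side of the dipole's middle atom, exo when it points away. The four paths are therefore exo substituted carbon at carbon, exo substituted carbon at oxygen, endo substituted carbon at oxygen and endo substituted carbon at carbon. They have much in common. C3-N1 drops to a single bond, and the alkene bond between C2 and C8 drops to a single bond as well. Each product has a five-membered ring holding one nitrogen and one oxygen. At all four transition states the reacting atoms form a ring of five atoms, and the carbonyl group on C3 is s-trans.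

From these structures the forecaster reasoned that the acetyl group would lower the empty orbital of the dipole. It reasoned that the filled orbital of the alkene would interact with that empty orbital. The alkene's filled orbital should have its largest lobe on C2, and the nitrone's empty orbital should have its largest lobe on C3. The forecaster expected that C3 would pair with C2 and O6 with C8. A bond from C8 to C3 should also push the propyl chain against the acetyl group. Within each way of joining the exo approach should have the smaller barrier, since an alkyl chain should have no orbital reason to prefer the endo position. The forecaster thought that the endo approach at carbon should suffer most, mistakenly taking it to put propyl and acetyl cis on adjacent carbons of the forming ring; with this Z nitrone it puts them trans, and the exo approach puts them cis. The forecast order would then run from the exo approach at oxygen through its endo partner and the exo approach at carbon to the endo approach at carbon.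

Unless something else is named, an energy here is an electronic energy at ωB97M-V/def2-TZVP on geometries from B3LYP-D3(BJ)/def2-SVP in the gas phase and a barrier is counted from the separated molecules. The blind forecast that the barriers would rise in the order the exo substituted carbon at oxygen path, the endo substituted carbon at oxygen path, the exo substituted carbon at carbon path and the endo substituted carbon at carbon path holds as far as the calculation tells them apart: in rising order of the barrier in electronic energy above the separated molecules at ωB97M-V/def2-TZVP//B3LYP-D3(BJ)/def2-SVP in the gas phase: the exo substituted carbon at oxygen path, 11.8 kcal/mol; the endo substituted carbon at oxygen path, 13.2 kcal/mol; the endo substituted carbon at carbon path, 14.4 kcal/mol, and the exo substituted carbon at carbon path, 14.4 kcal/mol, about the same. The four paths span a range of 2.6 kcal/mol between the lowest and the highest value of the barrier in electronic energy above the separated molecules at ωB97M-V/def2-TZVP//B3LYP-D3(BJ)/def2-SVP in the gas phase in the series. Within the pair that forms C3-C2 and O6-C8, the barrier in electronic energy above the separated molecules at ωB97M-V/def2-TZVP//B3LYP-D3(BJ)/def2-SVP in the gas phase of the endo substituted carbon at oxygen path lies 1.4 kcal/mol above that of the exo substituted carbon at oxygen path. The exo substituted carbon at oxygen path is favoured over the endo substituted carbon at oxygen path, of the paths computed. Across the two ways of joining, the barrier in electronic energy above the separated molecules at ωB97M-V/def2-TZVP//B3LYP-D3(BJ)/def2-SVP in the gas phase of the exo substituted carbon at carbon path lies 2.6 kcal/mol above that of the exo substituted carbon at oxygen path. In the same comparison, the barrier in electronic energy above the separated molecules at ωB97M-V/def2-TZVP//B3LYP-D3(BJ)/def2-SVP in the gas phase of the endo substituted carbon at carbon path lies 2.6 kcal/mol above that of the exo substituted carbon at oxygen path.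

What do the four saddle points look like? The bond orders are of Wiberg's kind, in the IAO basis and the charges are IAO charges, at B3LYP-D3(BJ)/def2-SVP. In the calculation, C3-C2 stands at 39% of its change in bond order at the transition state of the exo substituted carbon at oxygen path, and O6-C8 stands at 37% of its change in bond order. At the transition state of the exo substituted carbon at oxygen path, C3-C2 and O6-C8 are about equally far along, and the transition state of the exo substituted carbon at oxygen path is early. Turning to the endo form of the same joining, C3-C2 stands at 39% of its change in bond order at the transition state of the endo substituted carbon at oxygen path, and O6-C8 stands at 39% of its change in bond order. C3-C2 and O6-C8 are about equally far along at the transition state of the endo substituted carbon at oxygen path, and the transition state of the endo substituted carbon at oxygen path is early. For the other way of joining, C3-C8 stands at 39% of its change in bond order at the transition state of the exo substituted carbon at carbon path, and O6-C2 stands at 42% of its change in bond order. At the transition state of the exo substituted carbon at carbon path, O6-C2 and C3-C8 are about equally far along, and the transition state of the exo substituted carbon at carbon path is central. Its endo form has the same two bonds: C3-C8 stands at 41% of its change in bond order at the transition state of the endo substituted carbon at carbon path, and O6-C2 stands at 41% of its change in bond order. C3-C8 and O6-C2 are about equally far along at the transition state of the endo substituted carbon at carbon path, and the transition state of the endo substituted carbon at carbon path is central.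

The charges on the two alkene carbons set the paths side by side. The optimised saddle point has a charge of -0.32 e on C2 at the transition state of the exo substituted carbon at oxygen path and a charge of -0.06 e on C8. Its endo counterpart has a charge of -0.32 e on C2 at the transition state of the endo substituted carbon at oxygen path and a charge of -0.05 e on C8. Where C8 bonds to C3, the structure has a charge of -0.15 e on C8 at the transition state of the exo substituted carbon at carbon path and a charge of -0.21 e on C2. The endo form of that joining has a charge of -0.15 e on C8 at the transition state of the endo substituted carbon at carbon path and a charge of -0.22 e on C2.

A second set of barriers comes with the same saddle points. The calculation has a barrier on the exo substituted carbon at oxygen path of 7.8 kcal/mol in electronic energy above the separated molecules at B3LYP-D3(BJ)/def2-SVP in the gas phase and a barrier on the endo substituted carbon at oxygen path of 9.1 kcal/mol in electronic energy above the separated molecules at B3LYP-D3(BJ)/def2-SVP in the gas phase. Beside these stand a barrier on the exo substituted carbon at carbon path of 9.9 kcal/mol in electronic energy above the separated molecules at B3LYP-D3(BJ)/def2-SVP in the gas phase and a barrier on the endo substituted carbon at carbon path of 10.6 kcal/mol in electronic energy above the separated molecules at B3LYP-D3(BJ)/def2-SVP in the gas phase.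

Now the products. With C3-C2 and O6-C8 formed, the ring comes to a reaction energy of -36.3 kcal/mol in electronic energy between the separate, relaxed molecules of the two sides at ωB97M-V/def2-TZVP//B3LYP-D3(BJ)/def2-SVP in the gas phase on the exo substituted carbon at oxygen path. Its endo counterpart comes to a reaction energy of -35.3 kcal/mol in electronic energy between the separate, relaxed molecules of the two sides at ωB97M-V/def2-TZVP//B3LYP-D3(BJ)/def2-SVP in the gas phase on the endo substituted carbon at oxygen path. With C3-C8 and O6-C2 formed, the ring comes to a reaction energy of -31.2 kcal/mol in electronic energy between the separate, relaxed molecules of the two sides at ωB97M-V/def2-TZVP//B3LYP-D3(BJ)/def2-SVP in the gas phase on the exo substituted carbon at carbon path. Its endo counterpart comes to a reaction energy of -32.6 kcal/mol in electronic energy between the separate, relaxed molecules of the two sides at ωB97M-V/def2-TZVP//B3LYP-D3(BJ)/def2-SVP in the gas phase on the endo substituted carbon at carbon path. Does the reaction energy go along with the barrier here?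

Among the four paths, in every pair that differs in both, the lower barrier in electronic energy above the separated molecules at ωB97M-V/def2-TZVP//B3LYP-D3(BJ)/def2-SVP in the gas phase goes with the lower reaction energy between the separate, relaxed molecules of the two sides; in one further pair the barrier differs though the reaction energy does not.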